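The forecaster reasoned from what stood before it: the structures, the bonds that change, the level, the medium and the question put to it. It reasoned with no number of the calculation in view, neither an energy nor a length nor an orbital level.

The step under discussion is `[N-:6]=[N+:5]=[O:8].CC(C)C[C:9]1=[CH:4]CCC1>>CC(C)C[C@@:9]12CCC[C@@H:4]1[O:8][N:5]=[N:6]2`. The step drawn here, read from left to right, is a 1,3-dipolar cycloaddition of nitrous oxide to an alkene. Partner A is `[N-:6]=[N+:5]=[O:8]`, which bears N5, N6 and O8, and partner B is `CC(C)C[C:9]1=[CH:4]CCC1`, which bears C4 and C9.

Partner A is a chain of three atoms with N5 in the middle, a formal positive charge on N5 and a formal negative charge on N6. Partner B is an alkene whose double bond joins C9, which carries the isobutyl group, to C4, which carries one hydrogen, inside a ring of five carbons. Two bonds form in the drawing, O8-C4 and N6-C9. C4-C9 drops to a single bond, and O8-N5 drops to a single bond. The product carries a new ring of five atoms, C4, C9, N6, N5 and O8, fused to the carbon ring at C4-C9. C9 ends with no hydrogen, and C4 keeps its one hydrogen.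

The forecaster thought partner A a reluctant dipole, with a tightly bound pi system and frontier orbitals poorly matched to a simple alkyl-substituted alkene. It judged that the isobutyl group on C9 should help only slightly. The forecaster expected a barrier above those of ordinary dipoles with simple alkenes. The forecaster reasoned that O8 would favour the less substituted carbon C4 and that N6 would have a harder approach to the substituted carbon C9. It expected O8-C4 to be the shorter of the two forming bonds at the transition state and N6-C9 the longer. The forecaster concluded that a weak dipole with so little drive should give a central transition state.

For the energies that come next, unless something else is named, an energy here is a free energy (low modes after Grimme, 1 M) at ωB97M-V/def2-TZVP on geometries from B3LYP-D3(BJ)/def2-SVP in the gas phase and a barrier is counted from the complex of the two partners. Among the frontier orbitals of the separated partners, the gap from the HOMO of partner A to the LUMO of partner B at B3LYP-D3(BJ)/def2-SVP, 10.0 eV, is larger than the gap from the HOMO of partner B to the LUMO of partner A at B3LYP-D3(BJ)/def2-SVP, 5.8 eV. The price of reshaping the partners is the next question: the electronic distortion energy of partner A at B3LYP-D3(BJ)/def2-SVP in the gas phase, 34.9 kcal/mol, is larger than that of partner B, 8.8 kcal/mol. The 34.9 kcal/mol of electronic energy to distort partner A, the 8.8 kcal/mol of electronic energy to distort partner B and the electronic interaction energy of -22.3 kcal/mol between them add up to the barrier of 21.4 kcal/mol in electronic energy above the separated molecules at B3LYP-D3(BJ)/def2-SVP in the gas phase. For the climb in free energy, the calculation arrives at a barrier that comes to 32.7 kcal/mol above the complex of the two partners, in free energy (low modes after Grimme, 1 M) at ωB97M-V/def2-TZVP//B3LYP-D3(BJ)/def2-SVP in the gas phase. The blind forecast of 34.0 kcal/mol for the barrier in free energy (low modes after Grimme, 1 M) above the complex of the two partners at ωB97M-V/def2-TZVP//B3LYP-D3(BJ)/def2-SVP in the gas phase proved 1.3 kcal/mol too high, which counts as a hit. The path has a single stage. Across that stage the calculation has a reaction energy that comes to -6.1 kcal/mol between the minima at the two ends of the path, in free energy (low modes after Grimme, 1 M) at ωB97M-V/def2-TZVP//B3LYP-D3(BJ)/def2-SVP in the gas phase.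

The geometry of the new bonds is the next matter. The optimised structures have O8-C4 measuring 1.44 Å at the product end of the path and O8-C4 measuring 2.11 Å at the transition state. The forecast of 2.05 Å for O8-C4 proved 0.06 Å too short, which counts as a hit. For the bond from nitrogen to carbon, the corresponding points of the path give N6-C9 measuring 1.49 Å at the product end of the path and N6-C9 measuring 2.04 Å at the transition state. The forecast of 2.30 Å for N6-C9 proved 0.26 Å too long. The guess that O8-C4 would be the shorter forming bond at the transition state does not hold: N6-C9 is the shorter.

Bond orders offer a second measure of the saddle point, and the charges are IAO charges and the bond orders are of Wiberg's kind, in the IAO basis, at B3LYP-D3(BJ)/def2-SVP. The bond order of N6-C9 at the transition state, 0.40, is larger than that of O8-C4, 0.32. Among the bonds that the partners bring with them, the calculation has O8-N5 with a bond order of 1.38 at the transition state, C4-C9 with a bond order of 1.43 and N6-N5 with a bond order of 2.09. Along the path, O8-C4 stands at 34% of its change in bond order, and N6-C9 stands at 43% of its change in bond order. The two forming bonds have made 38% of their change in bond order on average. For the place of the saddle point on the path, the blind forecast that the transition state would be central does not hold: the saddle point is early.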